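`C[c:4]1[n:7][n:1][cH:9][n:5][n:2]1.CS[CH:8]=[CH2:11]>>CS[C@H:8]1[C@:4]2(C)[N:7]=[N:1][C@@H:9]([N:5]=[N:2]2)[CH2:11]1`

`C[c:4]1[n:7][n:1][cH:9][n:5][n:2]1.[CH2:8]=[CH2:11]>>C[C@@:4]12[N:7]=[N:1][C@@H:9]([N:5]=[N:2]1)[CH2:11][CH2:8]2`

The pair shown is made of two reactions of a single class: each time, from left to right as drawn, a Diels-Alder reaction of an azine with an alkene or allene.

A single group differs between the methylthio member and the hydrogen member: the methylthio member has a methylthio group on C8, bound through its sulfur atom, where the hydrogen member has a hydrogen atom. The left-hand side of each reaction holds two molecules. One is the same azine in both members, a six-membered ring of C4, N7, N1, C9, N5 and N2, with a methyl group on C4 and a hydrogen atom on C9. The other is an alkene with the double bond C8-C11, and its C11 end is a methylene group. The right-hand side holds one bicyclic molecule with C4 and C9 as bridgeheads. Two bonds form, C4-C8 and C9-C11, and no bond breaks. Three two-atom bridges link the bridgeheads: C8-C11, N7-N1 and N2-N5. C8-C11 drops to a single bond. N7-N1 rises to a double bond, as does N2-N5. C4-N2, C4-N7, N1-C9 and N5-C9 each drop to a single bond. The changed group stands directly on a reacting atom on both sides: on the alkene carbon C8 on the left, and on C8 of the new carbon bridge on the right, where C8 is bonded to C4 and C11.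

The reaction energies compared come from the single level B3LYP-D3(BJ)/def2-SVP, for the gas phase; the four numbers rest on the structures optimised at B3LYP-D3(BJ)/def2-SVP, on which the harmonic frequencies are computed at the same level; a difference of 1.0 kcal/mol or less is too close to call; above that, the lower reaction energy is the more negative or less positive one; either member's reaction energy is a difference between the separate, relaxed molecules of the two sides: right-hand side less left-hand side; free energy is meant at 298.15 K, with each molecule as an ideal gas at 1 atm; where two molecules become one, the free motion of two is traded for vibration in one, and the entropy so lost puts the reaction energy in free energy above the electronic one. In electronic energy the reaction energy of the methylthio member is -20.8 kcal/mol and that of the hydrogen member -24.9 kcal/mol: a difference of 4.1 kcal/mol, and the hydrogen member lies lower. For the reaction energy in free energy the calculation returns -0.8 kcal/mol for the methylthio member and -6.1 kcal/mol for the hydrogen member: the hydrogen member is lower in reaction energy by 5.3 kcal/mol. The difference, the hydrogen member's reaction energy less the methylthio member's, is what a formal exchange would cost or give: the hydrogen member's reaction forwards together with the methylthio member's backwards. Between electronic energy and free energy the shifts in reaction energy are +20.0 kcal/mol for the methylthio member, +18.8 kcal/mol for the hydrogen member; the difference reads -4.1 kcal/mol in electronic energy and -5.3 kcal/mol in free energy and so changes by 1.2 kcal/mol. Within the class (319 counted pairs from 277 reactions), 0.6 kcal/mol is the median size of a difference's change, 18.9 kcal/mol that of a reaction energy's shift; in eight pairs out of ten the change is 1.1 kcal/mol or less; 233 pairs can be ranked in electronic energy, and in free energy the ranking is unchanged in 213, reversed in none and lost, as too close, in 20; the pairs counted for the class include this pair. If a pair is a new one of this class, carry the difference in electronic energy over unchanged; eight times out of ten the difference in free energy lies within 1.1 kcal/mol of that; in 213 of the 233 ranked pairs the lower member stays the same; one reaction energy alone shifts by 18.9 kcal/mol in the median, at least double the 0.6 kcal/mol of a difference; whether the harmonic treatment is right in itself, these counts do not say. For this pair the rule is off by 1.2 kcal/mol, a miss outside the 1.1 kcal/mol that covers eight pairs in ten; in electronic energy as in free energy, the lower reaction energy belongs to the hydrogen member.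

How often such an estimate holds was counted on some computed cases of the class; for further cases it may hold less often.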